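The question is which bonds change in the step `[CH:5]#[N+:8][S-:9].O=C(Oc1ccccc1)[CH:6]=[CH2:1]>>O=C(Oc1ccccc1)[C@@H:6]1[CH:5]=[N:8][S:9][CH2:1]1`, and how high its barrier is.

Two bonds have to be made, C5-C6 and S9-C1, and none has to break outright: C5-N8 drops to a double bond and C6-C1 drops to a single bond. The reactants as drawn show where these four bonds lie. The chain `[CH:5]#[N+:8][S-:9]` has three heavy atoms: C5 carries one hydrogen and stands in a triple bond to N8, N8 bears a positive formal charge, and S9, the end atom, bears a negative formal charge. The ester `[CH2:1]=[CH:6]C(=O)Oc1ccccc1` is phenyl acrylate: C6 carries the ester group and one hydrogen and stands in a double bond to C1, the methylene end.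

Each end of the chain meets one carbon of that double bond: C5 joins C6, and S9 joins C1. The product `O=C(Oc1ccccc1)[C@@H:6]1[CH:5]=[N:8][S:9][CH2:1]1` contains a five-membered ring with one sulfur and one nitrogen in it. Going round this ring, S9 is bonded to N8 and to C1, N8 stands in a double bond to C5, C5 is bonded to C6, and C6 is bonded to C1. N8 keeps its two neighbours, C5 and S9, while S9 goes from one neighbour to two and C5 from two neighbours to three. Every ring atom is drawn neutral, so the formal charges on N8 and S9 are gone. C6 is a stereocentre in the product, with the ester group, one hydrogen, C5 and C1 around it. C5 keeps its hydrogen and C1 keeps its two, so no hydrogen moves. The phenyl group and the ester carbonyl are drawn alike on both sides of the arrow.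

C5-C6 and S9-C1 form in the same step, and the calculation finds a transition state for it in which the ester carbonyl is s-trans to the reacting C6-C1 double bond. The remaining question is the height of the barrier.

No structure was relaxed in a solvent: each number there rests on single points at the gas-phase geometries and is set against the gas phase; energies are electronic, at B3LYP-D3(BJ)/def2-SVP, the barrier counted from the complex of the two partners; 0.5 kcal/mol or less counts as about the same. The calculation gives this step a barrier of 9.3 kcal/mol in the gas phase. In acetonitrile the conductor-like model raises the barrier by 0.1 kcal/mol and SMD lowers it by 0.1 kcal/mol: both count as about the same as in the gas phase. In toluene the conductor-like model raises the barrier by 0.1 kcal/mol and SMD lowers it by 0.1 kcal/mol: both count as about the same as in the gas phase. Between the two solvents in the conductor-like model the barrier differs by 0.0 kcal/mol, which counts as about the same. Charges are IAO charges. The labelled atoms as drawn are C1 and C6 of the carbon-carbon double bond and C5, N8 and S9 of the chain; at them C5-C6 and S9-C1 form, C5-N8 drops to a double bond and C6-C1 drops to a single bond. At the transition state the labelled atoms bear about as much charge, signs aside, as at the reactant end of the path. Of every 100 steps computed alike whose labelled atoms bear about as much charge, signs aside, at the transition state, acetonitrile in the conductor-like model lowers the barrier in 48, leaves it about the same in 35 and raises it in 17: this step is one of the 35 with about the same barrier; in SMD acetonitrile leaves this step's barrier about the same.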